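Trace the reaction `C[C:6](/[CH:3]=[CH:7]/c1ccccc1Cl)=[N+:2]=[N-:9]>>C[C:6]1=[CH:3][C@H:7](c2ccccc2Cl)[N:9]=[N:2]1` along its path from the reactant end to the product end, and state which bonds change, where the transition state lies and how high the barrier stands.

The reactant end is `C[C:6](/[CH:3]=[CH:7]/c1ccccc1Cl)=[N+:2]=[N-:9]`. Its chain runs N9, N2, C6, C3, C7. N9 is the terminal nitrogen and carries the formal negative charge, and N2, its neighbour, carries the formal positive charge. C6 is double-bonded to N2 and bears a methyl group as well as C3. C3 is double-bonded to C7, and each of these two carbons carries one hydrogen. C7 also bears a benzene ring with a chlorine on the ring carbon next to the point of attachment.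

The other side of the reaction is `C[C:6]1=[CH:3][C@H:7](c2ccccc2Cl)[N:9]=[N:2]1`. This molecule holds a five-membered ring of three carbons and two nitrogens. In it, N9 is bonded to C7 and N2 is bonded to C6, and neither nitrogen carries a formal charge. C7 keeps its hydrogen and its chlorinated benzene ring and is a stereocentre.

The step drawn here, read from left to right, is a 1,5-electrocyclisation of a vinyldiazo compound to a 3H-pyrazole.

Setting the two drawings side by side gives the changes. C7-N9 forms. C3-C6 rises to a double bond. C7-C3 drops to a single bond, and so does C6-N2. N2-N9 is drawn double on both sides.

Throughout, energies are given in electronic energy at B3LYP-D3(BJ)/def2-SVP in the gas phase and a barrier is counted from the minimum at the reactant end of the path, unless something else is named. Here, by bond order is meant the Wiberg bond order in the IAO basis.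

On the path, the bond to watch is C7-N9, which joins the two ends of the chain. In the calculation, 25% into the stretch of the path in which the bonds change, the electronic energy at B3LYP-D3(BJ)/def2-SVP in the gas phase stands at 21.1 kcal/mol above the minimum at the reactant end of the path; C7-N9 is 2.37 Å long (bond order 0.28).

Where does the transition state lie? The transition state lies at 34% of the stretch of the path in which the bonds change.

How high does the barrier stand? The computed profile has a barrier that comes to 21.7 kcal/mol in electronic energy above the minimum at the reactant end of the path at B3LYP-D3(BJ)/def2-SVP in the gas phase. Right beside it stands a barrier that comes to 22.0 kcal/mol in electronic energy above the minimum at the reactant end of the path at ωB97M-V/def2-TZVP//B3LYP-D3(BJ)/def2-SVP in the gas phase.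

How far has C7-N9 come at the transition state? Early or late is judged here by the bond order: the forming bond has come 33% of its way at the transition state (early under 40%, late over 60%), which makes it early; the place on the way, in per cent of the stretch, is a second measure. The path has a single stage.

By which place in the stretch has C7-N9 made half of its change? C7-N9 has made half of its change by 48% of the stretch of the path in which the bonds change.

The atoms to look at next are C7 and N9. On the computed path, 98% into the stretch of the path in which the bonds change, the electronic energy at B3LYP-D3(BJ)/def2-SVP in the gas phase stands at 3.9 kcal/mol above the minimum at the reactant end of the path; C7-N9 is 1.55 Å long (bond order 0.94). The path goes on beyond the point at 98% of that stretch: the energy there is still 8.1 kcal/mol above the minimum at the product end of the path. The step comes out with a -4.2 kcal/mol reaction energy in electronic energy between the minima at the two ends of the path at B3LYP-D3(BJ)/def2-SVP in the gas phase. This step's reaction energy is better taken from ωB97M-V/def2-TZVP, which on the same geometries gives -14.4 kcal/mol.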